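How high is the barrier of this step, and how far off was a forecast made from the structures alone?

It helps to begin where the forecaster began. The forecaster saw the structures, the list of bonds that change, the level, the medium and what was asked. No number of the calculation reached it. So let us look at those same things. The step is `[H]/[N:1]=[C:2](\N)C(=C)O.N[NH:6][CH2:7][CH3:8]>>[CH2:8]=[CH2:7].C=C(O)[C:2](N)([NH2:1])[NH:6]N`. Partner A is `[H]/[N:1]=[C:2](\N)C(=C)O`, which bears N1 and C2, and partner B is `[CH3:8][CH2:7][NH:6]N`, which bears H8, N6, C7 and C8.

Read the drawing slowly. In partner A, C2 carries a double bond to N1, an amino group and a carbon that bears a hydroxyl group and a methylene end. In partner B, N6 is joined to a second nitrogen and to the ethyl group made of C7 and C8, and H8 is one of the hydrogens on C8. Now count what must change. Two bonds form, N6-C2 and H8-N1. Two bonds break, C8-H8 and C7-N6. C2-N1 drops to a single bond, and C7-C8 rises to a double bond. Ethylene is one product. In the other product, C2 carries three nitrogens and the carbon with the hydroxyl group. At the transition state the six atoms N1, C2, N6, C7, C8 and H8 form a ring.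

Here is the reasoning from the structures alone. The forecaster reasoned that the amino group and the enol substituent would donate into C2. That should make C2 a reluctant electrophile and should raise the cost of building N6-C2. The forecaster judged that H8 would be an unactivated methyl hydrogen. It reasoned that the pi bond of ethylene and one nitrogen-hydrogen bond would repay the two lost bonds poorly. The forecaster concluded that the step would be uphill and that only thermal forcing could surmount the barrier. It guessed a number for that barrier. The forecaster argued that N6-C2 would need to be advanced before C7-N6 could let go. That should give a late transition state. The forecaster expected N6-C2 to be fairly short there and C8-H8 to be stretched past its normal length. It guessed a length for each.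

Now let us see what the calculation says, beginning with the height. What follows is electronic energy at ωB97M-V/def2-TZVP on geometries from B3LYP-D3(BJ)/def2-SVP in the gas phase wherever nothing else is named, with each barrier counted from the complex of the two partners. The step has to pass a barrier in electronic energy above the complex of the two partners at ωB97M-V/def2-TZVP//B3LYP-D3(BJ)/def2-SVP in the gas phase that comes to 60.6 kcal/mol. The blind forecast of 47.0 kcal/mol for the barrier in electronic energy above the complex of the two partners at ωB97M-V/def2-TZVP//B3LYP-D3(BJ)/def2-SVP in the gas phase came out 13.6 kcal/mol too low.

Where does that energy go? Split the transition state into its two partners and look at what each one costs. For the pair, the electronic distortion energy of partner A at B3LYP-D3(BJ)/def2-SVP in the gas phase, 74.7 kcal/mol, is larger than that of partner B, 50.3 kcal/mol. The other side of the ledger is an electronic interaction energy of -68.3 kcal/mol between the two distorted partners at the transition state at B3LYP-D3(BJ)/def2-SVP in the gas phase. Which pair of frontier orbitals stands closer? The gap from the HOMO of partner A to the LUMO of partner B at B3LYP-D3(BJ)/def2-SVP, 7.3 eV, is larger than the gap from the HOMO of partner B to the LUMO of partner A at B3LYP-D3(BJ)/def2-SVP, 5.9 eV. The step as a whole comes with a reaction energy of 14.9 kcal/mol in electronic energy between the minima at the two ends of the path at ωB97M-V/def2-TZVP//B3LYP-D3(BJ)/def2-SVP in the gas phase.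

Next comes the geometry, one bond at a time. Take the new bond at C2. The optimised structures have N6-C2 at 1.48 Å at the product end of the path and N6-C2 at 1.62 Å at the transition state. The forecast of 1.72 Å for N6-C2 came out 0.10 Å too long, which counts as a hit. Now take the bond that gives up the hydrogen. The path has C8-H8 at 1.10 Å at the reactant end of the path and then C8-H8 at 1.56 Å at the transition state. The forecast of 1.38 Å for C8-H8 came out 0.18 Å too short. The saddle point also has H8-N1 at 1.21 Å and C7-N6 at 1.61 Å.

The remaining question is how far each bond has come at the saddle point. The charges are IAO charges and the bond orders are of Wiberg's kind, in the IAO basis, at B3LYP-D3(BJ)/def2-SVP. Look at two atoms of the breaking bonds. For the nitrogen, the path has a charge of -0.31 e on N6 at the reactant end of the path and then a charge of -0.05 e on N6 at the transition state. For the carbon that loses the hydrogen, it has a charge of -0.38 e on C8 at the reactant end of the path and then a charge of -0.61 e on C8 at the transition state. Turn now to the bonds themselves. The saddle point has N6-C2 with a bond order of 0.76 and C7-N6 with a bond order of 0.78. For the two bonds that break, the bond order of C7-N6 at the transition state, 0.78, is larger than that of C8-H8, 0.36. Does the path fall into parts? Along the path the bonds change in one stage. Along the path N6-C2 changes before C7-N6. Bond by bond, N6-C2 stands at 80% of its change in bond order at the transition state, and C7-N6 stands at 23% of its change in bond order. On the moving hydrogen, C8-H8 stands at 63% of its change in bond order, and H8-N1 stands at 61% of its change in bond order. The four forming and breaking bonds have made 57% of their change in bond order on average. The blind forecast that the transition state would be late does not hold: this is a central transition state.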